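Which groups sit on the reacting atoms? The step as drawn is `C#C[CH2:6][NH:3][CH:1]=O>>[H]/[N:3]=[CH:6]/C#C.O=[CH2:1]`. Steps of two public data sets, computed anew, with the same pattern of forming, breaking and order-changing bonds between the same elements make up its class.

The molecule on the left is a formamide. C1 is the formyl carbon: it carries the carbonyl oxygen and one hydrogen, and it is joined to N3. N3 is the amide nitrogen, with one hydrogen of its own and a bond to C6. C6 is a methylene carbon with two hydrogens, H6 among them, and its remaining bond runs to an ethynyl group. The chain has no other substituent, and the molecule has no ring. Both carbons that take part are bound to N3, and the hydrogen that takes part stands on one of them.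

Which bonds change? C6-H6 breaks. C1-H6 forms, and H6 passes from the methylene carbon to the formyl carbon. C1-N3 breaks, and the amide link is lost. N3-C6 rises to a double bond. The ethynyl group, the carbonyl oxygen, the hydrogen on N3 and the second hydrogen on C6 stand outside this list of changes.

What comes out of the step? One molecule gives two: the imine `[H]/N=C/C#C`, with its new carbon-nitrogen double bond next to the ethynyl group, and formaldehyde `[CH2:1]=O`, in which C1 now bears two hydrogens.

What shape do the reacting atoms take between these ends? At the saddle point C1, N3, C6 and H6 form a ring of four atoms.

Geometries from B3LYP-D3(BJ)/def2-SVP; on them electronic energies in the gas phase, barriers from the minimum at the reactant end of the path.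

The barrier of this step: 93.6 kcal/mol at M06-2X/def2-TZVP; 92.7 kcal/mol at ωB97M-V/def2-TZVP; the move, -0.9 kcal/mol.

The 86 steps of its class computed alike show -1.1 kcal/mol in the median for that change, eight of ten between -2.0 kcal/mol and -0.3 kcal/mol: this step lies inside that span.

What to allow for on a next step of this class computed alike: 0.9 kcal/mol around the barrier at M06-2X/def2-TZVP with the class's median added, as in eight of ten or more of these steps.

On this step itself 93.6 kcal/mol with the median added gives 92.5 kcal/mol, 0.2 kcal/mol from the 92.7 kcal/mol at ωB97M-V/def2-TZVP: within that allowance; with nothing added the two barriers lie 0.9 kcal/mol apart; this step is one of the 86 steps counted.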